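Before any energy, what sits on the reacting atoms? The step as drawn is `N#CC[C:5]#[N+:2][S-:9].CO/[CH:8]=[CH:6]/C=O>>CO[C@@H:8]1[C:5](CC#N)=[N:2][S:9][C@H:6]1C=O`. C8 bears the methoxy group, and C6, its neighbour across the double bond, bears the formyl group. C5 bears the cyanomethyl group and is bonded to N2, and N2 is bonded to the terminal sulfur S9. The step drawn here, read from left to right, is a 1,3-dipolar cycloaddition of a nitrile sulfide to an alkene. C5-C8 forms and S9-C6 forms. C5-N2 drops to a double bond and C8-C6 drops to a single bond. The product is a five-membered ring.

What should such a step cost? The forecaster reasoned that the nitrile sulfide is a fragile, high-energy dipole and that the alkene is a good partner. The barrier should be low as a result. The forecaster argued that two weak pi bonds are traded for two new ring bonds. The reaction energy should be strongly negative.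

So how high is the barrier, and measured how? That question needs a convention: barriers are counted from the separated molecules; unless something else is named they are given in electronic energy, in the gas phase, at ωB97M-V/def2-TZVP//B3LYP-D3(BJ)/def2-SVP. The calculation finds a 7.9 kcal/mol barrier in electronic energy above the separated molecules at ωB97M-V/def2-TZVP//B3LYP-D3(BJ)/def2-SVP in the gas phase. The blind forecast of 12.0 kcal/mol for the barrier in electronic energy above the separated molecules at ωB97M-V/def2-TZVP//B3LYP-D3(BJ)/def2-SVP in the gas phase came out 4.1 kcal/mol too high.

Is bare electronic energy the right kind of energy to quote? Zero-point energy brings an 8.7 kcal/mol barrier in electronic energy with zero-point energy above the separated molecules at ωB97M-V/def2-TZVP//B3LYP-D3(BJ)/def2-SVP in the gas phase. The thermal correction then yields an 8.2 kcal/mol barrier in enthalpy above the separated molecules at ωB97M-V/def2-TZVP//B3LYP-D3(BJ)/def2-SVP in the gas phase. A rate needs something else: the free energy of activation is the free-energy difference between the saddle point and the starting species, the quantity that enters the rate of the step. Here that quantity is a 21.7 kcal/mol barrier in free energy (harmonic, 1 atm) above the separated molecules at ωB97M-V/def2-TZVP//B3LYP-D3(BJ)/def2-SVP in the gas phase. Does the handling of the low modes matter? Their treatment yields a 22.4 kcal/mol barrier in free energy (low modes after Grimme, 1 atm) above the separated molecules at ωB97M-V/def2-TZVP//B3LYP-D3(BJ)/def2-SVP in the gas phase. And what of the standard state? The molar state gives a 19.8 kcal/mol barrier in free energy (harmonic, 1 M) above the separated molecules at ωB97M-V/def2-TZVP//B3LYP-D3(BJ)/def2-SVP in the gas phase. Combining it with the low-mode treatment gives a 20.5 kcal/mol barrier in free energy (low modes after Grimme, 1 M) above the separated molecules at ωB97M-V/def2-TZVP//B3LYP-D3(BJ)/def2-SVP in the gas phase.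

Must the count begin at the separated molecules? The two partners also form a complex, a minimum at the reactant end of the path, and from there the calculation has a 17.0 kcal/mol barrier in electronic energy above the complex of the two partners at ωB97M-V/def2-TZVP//B3LYP-D3(BJ)/def2-SVP in the gas phase. The same saddle point also shows a 19.9 kcal/mol barrier in free energy (harmonic, 1 atm) above the complex of the two partners at ωB97M-V/def2-TZVP//B3LYP-D3(BJ)/def2-SVP in the gas phase.

Where does the step lead? The two sides differ by a -47.4 kcal/mol reaction energy in electronic energy between the separate, relaxed molecules of the two sides at ωB97M-V/def2-TZVP//B3LYP-D3(BJ)/def2-SVP in the gas phase. The blind forecast of -45.0 kcal/mol for the reaction energy in electronic energy between the separate, relaxed molecules of the two sides at ωB97M-V/def2-TZVP//B3LYP-D3(BJ)/def2-SVP in the gas phase came out 2.4 kcal/mol too high. The path itself spans a -37.6 kcal/mol reaction energy in electronic energy between the minima at the two ends of the path at ωB97M-V/def2-TZVP//B3LYP-D3(BJ)/def2-SVP in the gas phase. The geometry method has a -25.9 kcal/mol reaction energy in electronic energy between the minima at the two ends of the path at B3LYP-D3(BJ)/def2-SVP in the gas phase.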